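Let me look at what is drawn. `N[NH:4][NH2:7]` is a chain of three nitrogens. N4 stands in the middle: it carries H4, with an amino group on one side and N7 on the other. N7 ends the chain and carries H7 and one further hydrogen. The partner is `[O:9]=[CH:3][NH2:6]`. There C3 has a double bond to O9, a single bond to the amino nitrogen N6, and one hydrogen.

Now the other side. `[OH:9][CH2:3][NH2:6]` has the former H4 on C3 and the former H7 on O9. `[H]/[N:7]=[N:4]\N` has N4 and N7 joined by a double bond. So two hydrogens cross from the nitrogen chain to the carbonyl group. I write the list down. H4-C3 forms. H7-O9 forms. N4-H4 breaks. N7-H7 breaks. N4-N7 rises to a double bond. C3-O9 drops to a single bond.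

At the saddle point, six of the seven named atoms make a ring: H4, C3, O9, H7, N7 and N4. N6 lies outside it. The saddle point and the minima on both sides were optimised at B3LYP-D3(BJ)/def2-SVP, in the gas phase. Every other level here is a single point on those same geometries.

I fix the convention now. Barriers are counted from the separated molecules; unless something else is named they are given in electronic energy, in the gas phase, at B3LYP-D3(BJ)/def2-SVP.

Two things are open. What does a change of level do to the barrier of this step? And how high is the barrier at each level?

I go by the names, and I take the shifts before the barriers. The closest name comes next. In electronic energy in the gas phase, the change from B3LYP-D3(BJ)/def2-SVP to B3LYP/def2-SVP//B3LYP-D3(BJ)/def2-SVP raises the barrier, counted from the separated molecules, by 4.7 kcal/mol. Then I leave both that functional and that basis set. In electronic energy in the gas phase, the change from B3LYP-D3(BJ)/def2-SVP to M06-2X/def2-TZVP//B3LYP-D3(BJ)/def2-SVP raises the barrier, counted from the separated molecules, by 13.3 kcal/mol.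

Now the barriers themselves, in the same order of levels. With the saddle point and the minima on both sides kept as optimised at B3LYP-D3(BJ)/def2-SVP, the barrier in electronic energy above the separated molecules in the gas phase comes to 35.2 kcal/mol at B3LYP-D3(BJ)/def2-SVP, 40.0 kcal/mol at B3LYP/def2-SVP and 48.6 kcal/mol at M06-2X/def2-TZVP.

One more question remains: how do the two sides of the step compare in energy at these levels? I keep the order and start at the geometry's own level. For this step I have a reaction energy in electronic energy between the separate, relaxed molecules of the two sides at B3LYP-D3(BJ)/def2-SVP in the gas phase that comes to 13.8 kcal/mol. Next comes a reaction energy in electronic energy between the separate, relaxed molecules of the two sides at B3LYP/def2-SVP//B3LYP-D3(BJ)/def2-SVP in the gas phase that comes to 13.7 kcal/mol. I close with a reaction energy in electronic energy between the separate, relaxed molecules of the two sides at M06-2X/def2-TZVP//B3LYP-D3(BJ)/def2-SVP in the gas phase that comes to 13.0 kcal/mol.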